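Student: Here is my step, `CC[C@]1(C)C[C@H:7]2[CH:5]=[CH:4][C@@H:2]1[N:9]=[N:8]2>>CC[C@]1(C)C[CH:7]=[CH:5][CH:4]=[CH:2]1.[N:8]#[N:9]`: how high is its barrier, and what do I allow for on a next step of its class?

Tutor: Start at the reacting carbons of the reactant. C2 and C7 each bear one hydrogen. Next to C2 stands a ring carbon with a methyl and an ethyl group; next to C7 stands a ring methylene, and these two neighbours are bonded to each other. The step drawn here, read from left to right, is a retro-Diels-Alder loss of dinitrogen from the bicyclic adduct of an azine and an alkene. In the reactant, C2 and C7 are the bridgeheads, joined by three bridges of two atoms each: the pair of neighbours just named, the double bond between C4 and C5, and the double bond between N8 and N9. Every ring drawn in this bicycle has six atoms. Two bonds break, C7-N8 and N9-C2. N8-N9 rises to a triple bond, and N8 and N9 leave as dinitrogen, `N#N`. The carbon ring that remains, `CC[C@]1(C)C[CH:7]=[CH:5][CH:4]=[CH:2]1`, is a cyclohexadiene with new double bonds C7-C5 and C2-C4, joined through C4-C5, now a single bond; C2 and C7 are now alkene carbons with one hydrogen each and no nitrogen.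

Electronic energies in the gas phase, barriers from the reactant at its lowest located minimum; both levels on geometries from B3LYP-D3(BJ)/def2-SVP. The barrier of this step: 6.6 kcal/mol at B3LYP/def2-SVP; 7.0 kcal/mol at B3LYP-D3(BJ)/def2-SVP; the move, +0.4 kcal/mol. Eight of ten of the 376 steps of its class computed alike show a move between +0.1 kcal/mol and +0.6 kcal/mol, with a median of +0.3 kcal/mol: this step lies inside that span. The class's median move is small, +0.3 kcal/mol, so it is the allowance that counts; take the barrier at B3LYP/def2-SVP of a next step computed alike and add the median of its class; the barrier at B3LYP-D3(BJ)/def2-SVP should lie within 0.3 kcal/mol of that: it held in eight of ten or more of these steps. This step itself: 6.6 kcal/mol at B3LYP/def2-SVP against 7.0 kcal/mol at B3LYP-D3(BJ)/def2-SVP, 0.4 kcal/mol apart; with the median added 6.9 kcal/mol, 0.1 kcal/mol apart: within the allowance. This step belongs to the 376 steps counted.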